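Let us start with what the forecaster has in front of it at this board: the two structures, the bonds that change, the level, the medium and the question. It has no number from the calculation, so no energy, no length and no bond order. We put up the same drawing: `COC(=O)[c:7]1c(=O)o[cH:9][cH:4][cH:8]1.COC[CH:1]=[CH2:2]>>COC[C@H:1]1[C@H:9]2OC(=O)[C@:7](C(=O)OC)([CH:8]=[CH:4]2)[CH2:2]1`. As drawn, from left to right, this step is a Diels-Alder reaction of a 2-pyrone with an alkene. Partner A is `COC(=O)[c:7]1[cH:8][cH:4][cH:9]oc1=O`, which bears C4, C7, C8 and C9, and partner B is `[CH2:2]=[CH:1]COC`, which bears C1 and C2.

Let us read the drawing slowly. Partner A is a six-membered ring holding one ring oxygen and a lactone carbonyl. The ester group stands on C7, which is bonded to the lactone carbonyl carbon and to C8. Walking on around the ring, we pass C8 and C4 and reach C9, which carries the ring oxygen. In partner B the methoxymethyl group stands on C1, and C2 is the methylene end. The drawing asks for two new bonds, C7-C2 and C9-C1. C8-C4 rises to a double bond, while C7-C8, C4-C9 and C2-C1 each drop to a single bond. In the product C7 and C9 stay linked through the lactone bridge and through C8 and C4, and a new link runs through C2 and C1.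

From these structures the forecaster mistakenly reasoned that C7 should be the most electrophilic carbon of the four; the two carbonyl groups on C7 in fact make C8 and C9 the electrophilic ones. It reasoned, again mistakenly, that the ring oxygen should leave C9 comparatively electron rich; that oxygen donates to C4 and C7, and C9 is electron poor. The forecaster assumed that the methylene end C2 would be the most nucleophilic carbon of partner B. On those premises it concluded that C2 and C7 would be the best match, and that C9-C1 should trail C7-C2 at the transition state. The forecaster pictured a clearly asynchronous transition state. The forecaster reasoned that the ester group should help, but that partner B should be only modestly activated. It expected that partner A would have to give up its delocalization, and that this pairing would not be fast. The forecaster pictured both new bonds as still long, and it expected a transition state central between the two ends of the path.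

Now we turn to the calculation. The path runs in one stage. How long are the two contacts at the transition state? The optimised structure has C7-C2 measuring 2.26 Å at the transition state. The forecast of 2.15 Å for C7-C2 came out 0.11 Å too short, which counts as a hit. On the other new bond we write C9-C1 measuring 2.14 Å. The forecast of 2.40 Å for C9-C1 came out 0.26 Å too long. We can set the two side by side. C9-C1 at the transition state, 2.14 Å, is shorter than C7-C2, 2.26 Å. The blind forecast that C9-C1 would trail C7-C2 does not hold. Next on the board come C7-C2 measuring 1.57 Å at the product end of the path and C9-C1 measuring 1.55 Å.

We need an energy now, and one convention goes on the board: barriers are counted from the complex of the two partners; unless something else is named they are given in electronic energy, in the gas phase, at ωB97M-V/def2-TZVP//B3LYP-D3(BJ)/def2-SVP. How high is the climb? The calculation gives a 24.1 kcal/mol barrier in electronic energy above the complex of the two partners at ωB97M-V/def2-TZVP//B3LYP-D3(BJ)/def2-SVP in the gas phase. The blind forecast of 24.0 kcal/mol for the barrier in electronic energy above the complex of the two partners at ωB97M-V/def2-TZVP//B3LYP-D3(BJ)/def2-SVP in the gas phase came out 0.1 kcal/mol too low, which counts as a hit. Past the transition state the path delivers a reaction energy of -27.3 kcal/mol in electronic energy between the minima at the two ends of the path at ωB97M-V/def2-TZVP//B3LYP-D3(BJ)/def2-SVP in the gas phase.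

Let us look at the frontier orbitals. Partner B contributes the HOMO of partner B at -7.0 eV at B3LYP-D3(BJ)/def2-SVP, and partner A contributes the LUMO of partner A at -2.5 eV at B3LYP-D3(BJ)/def2-SVP. In the other pairing we have the HOMO of partner A at -6.9 eV at B3LYP-D3(BJ)/def2-SVP and the LUMO of partner B at 0.1 eV at B3LYP-D3(BJ)/def2-SVP. The gap from the HOMO of partner B to the LUMO of partner A at B3LYP-D3(BJ)/def2-SVP, 4.5 eV, is smaller than the gap from the HOMO of partner A to the LUMO of partner B at B3LYP-D3(BJ)/def2-SVP, 7.1 eV.

What has moved by the time the transition state is reached? The charges are IAO charges and the bond orders are of Wiberg's kind, in the IAO basis, at B3LYP-D3(BJ)/def2-SVP. Partner B has given up 0.07 e of charge at the transition state, and partner A has taken up 0.07 e of charge at the transition state. The bond orders go up on the board next, at that same geometry. The two new bonds carry a C7-C2 bond order of 0.35 at the transition state and a C9-C1 bond order of 0.41. Around the ring we find a C8-C4 bond order of 1.53, a C7-C8 bond order of 1.30 and a C4-C9 bond order of 1.31. In partner B the old double bond shows a C2-C1 bond order of 1.46.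

How far have the forming bonds come? C7-C2 has made 37% of its change in bond order, and C9-C1 has made 42% of its change in bond order. On average the two forming bonds stand at 40% of their change in bond order. The blind forecast that the transition state would be central does not hold: this is an early transition state.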